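Question: in `C[C:1](=[CH2:8])[CH2:5][S@@:6](C)=[N:2]C(=O)c1ccc(Cl)cc1>>C[C:1]([CH2:8][N:2](C(=O)c1ccc(Cl)cc1)[S:6]C)=[CH2:5]`, with C8-N2 to be made and C5-S6 to be broken, what happens at the reacting atoms and how high is the barrier?

As drawn, from left to right, this step is a [2,3] rearrangement of an allyl sulfilimine to an N-allyl sulfenamide.

The reactant is built around S6, which carries three groups as drawn: a methyl group, the methylene carbon C5, and N2 through a sulfur-nitrogen double bond. S6 is drawn with a defined configuration. N2 bears, besides S6, the carbonyl carbon of a benzoyl group with chlorine at the para position of its ring. C5 is joined to C1, and C1 carries a methyl group and the double bond to the methylene end C8. Both sides of the reaction are drawn without formal charges. Read along the bonds, the path N2, S6, C5, C1, C8 runs through five atoms, and its two ends are the atoms that become bonded. C5-S6 breaks, and C8-N2 forms at the other end of the allyl unit. C8-C1 drops to a single bond, and C1-C5 rises to a double bond. New in the product are a nitrogen that bears C8, S6 and the carbonyl carbon through single bonds, a sulfur with only N2 and its methyl group as neighbours, and C5 as the methylene end of the double bond to C1.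

Barriers from the reactant at its lowest located minimum, in electronic energy, in the gas phase, on geometries optimised at B3LYP-D3(BJ)/def2-SVP. Between B3LYP-D3(BJ)/def2-SVP and ωB97M-V/def2-TZVP this step's barrier moves by +11.2 kcal/mol: from 17.4 kcal/mol to 28.6 kcal/mol. The class's own record, 70 steps computed alike: a median move of +10.6 kcal/mol, eight of ten from +9.0 kcal/mol to +12.0 kcal/mol: this step lies inside that span. The class's median added to the barrier at B3LYP-D3(BJ)/def2-SVP estimates the barrier at ωB97M-V/def2-TZVP for a next step computed alike, 1.6 kcal/mol being the allowance: eight of ten or more of the steps counted came within the allowance. Taken as it is, this step's barrier at B3LYP-D3(BJ)/def2-SVP misses the one at ωB97M-V/def2-TZVP by 11.2 kcal/mol; the median puts the sum at 28.0 kcal/mol, a distance of 0.6 kcal/mol: within the allowance. The 70 steps counted include this step.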